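How close can someone get to the barrier and the transition state of this step from the drawn structures alone?

Let us begin with what the forecaster could see, and what not. It had the structures, the bonds that change, the level, the medium and the question, and it had no number from any calculation. The step in front of it was `CCOC(=O)[C:5]#[N+:8][O-:1].CC(=O)[C:9]#[CH:7]>>CCOC(=O)[c:5]1[n:8][o:1][cH:7][c:9]1C(C)=O`. The step drawn here, read from left to right, is a 1,3-dipolar cycloaddition of a nitrile oxide to an alkyne. Partner A is `CCOC(=O)[C:5]#[N+:8][O-:1]`, which bears O1, C5 and N8, and partner B is `[CH:7]#[C:9]C(C)=O`, which bears C7 and C9.

Read the drawing slowly with me. In partner A, C5 carries the ester group and a triple bond to N8, and N8 carries O1. In partner B, C9 carries the acetyl group and a triple bond to C7, and C7 carries a hydrogen. Two bonds form, C5-C9 and O1-C7. The product ring has five atoms, C5, N8, O1, C7 and C9, and the ester and acetyl groups stand on neighbouring ring atoms.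

Now you can follow its reasoning on the barrier. The forecaster reasoned that the ester group would make the whole dipole electron-poor. It expected the acetyl group to drain the alkyne as well. The forecaster argued that two electron-poor partners would have weaker stabilizing orbital interactions, and it expected that pairing to push the barrier up. It also expected the approach that puts the two groups on neighbouring ring atoms to add to the barrier.

For the geometry, the forecaster expected both new bonds to be still long at the transition state. It reasoned that C5-C9 would be slightly shorter than O1-C7, since the electrophilic C5 should have the stronger orbital interaction with the alkyne. It thought that pressure from the acetyl group would keep C5-C9 from being much advanced. The forecaster concluded that the transition state would sit centrally between reactant and product.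

Now we can put numbers beside those ideas, one at a time. What follows is free energy (harmonic, 1 atm) at ωB97M-V/def2-TZVP on geometries from B3LYP-D3(BJ)/def2-SVP in the gas phase, with each barrier counted from the complex of the two partners, wherever nothing else is named. It helps to begin with what reaching the saddle point takes from each partner. The 16.3 kcal/mol of electronic energy to distort partner A, the 5.7 kcal/mol of electronic energy to distort partner B and the electronic interaction energy of -17.1 kcal/mol between them add up to the barrier of 4.9 kcal/mol in electronic energy above the separated molecules at B3LYP-D3(BJ)/def2-SVP in the gas phase. The electronic distortion energy of partner B at B3LYP-D3(BJ)/def2-SVP in the gas phase, 5.7 kcal/mol, is smaller than that of partner A, 16.3 kcal/mol.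

Next comes the height your question is about. The calculation gives an 18.1 kcal/mol barrier above the complex of the two partners, in free energy (harmonic, 1 atm) at ωB97M-V/def2-TZVP//B3LYP-D3(BJ)/def2-SVP in the gas phase. The blind forecast of 21.0 kcal/mol for the barrier in free energy (harmonic, 1 atm) above the complex of the two partners at ωB97M-V/def2-TZVP//B3LYP-D3(BJ)/def2-SVP in the gas phase lies 2.9 kcal/mol over the calculated value. The path runs in one stage. The calculation assigns the step a -75.4 kcal/mol reaction energy between the minima at the two ends of the path, in free energy (harmonic, 1 atm) at ωB97M-V/def2-TZVP//B3LYP-D3(BJ)/def2-SVP in the gas phase.

Let us take the geometry of the saddle point one new bond at a time. For the new carbon-carbon bond, the optimised structure has a C5-C9 distance of 2.24 Å at the transition state. The forecast of 2.28 Å for C5-C9 is 0.04 Å longer than the calculated value and counts as a hit. For the new oxygen-carbon bond, the same structure shows an O1-C7 distance of 2.29 Å. The forecast of 2.34 Å for O1-C7 is 0.05 Å longer than the calculated value and counts as a hit. To give those distances a scale, the path ends in the product with a C5-C9 distance of 1.44 Å at the product end of the path and an O1-C7 distance of 1.33 Å.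

That leaves the look of the transition state. By bond order is meant the Wiberg bond order in the IAO basis, by charge the IAO charge, at B3LYP-D3(BJ)/def2-SVP. The saddle point has C5-C9 with a bond order of 0.25 at the transition state and O1-C7 with a bond order of 0.22. Beside them stand N8-O1 with a bond order of 1.47, C5-N8 with a bond order of 2.09 and C9-C7 with a bond order of 2.57. Set against the path as a whole, C5-C9 stands at 21% of its change in bond order, and O1-C7 stands at 18% of its change in bond order. The two forming bonds have made 19% of their change in bond order on average, with a synchronicity of 0.91 at the transition state. At the transition state, C5-C9 and O1-C7 are about equally far along. The blind forecast that the transition state would be central does not hold: the saddle point is early.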